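The trifluoromethyl member: `C/[N+:5]([CH2-:3])=[CH:2]/C#N.FC(F)(F)[CH:7]=[CH2:6]>>C[N:5]1[CH2:3][C@@H:7](C(F)(F)F)[CH2:6][C@H:2]1C#N`. The methyl member: `C/[N+:5]([CH2-:3])=[CH:2]/C#N.C[CH:7]=[CH2:6]>>C[N:5]1[CH2:3][C@H:7](C)[CH2:6][C@@H:2]1C#N`. Taken from left to right as drawn, the one reaction is a 1,3-dipolar cycloaddition of an azomethine ylide to an alkene and so is the other.

One group tells the two drawings apart: the trifluoromethyl member bears a trifluoromethyl group on C7, and the methyl member bears a methyl group there. On the left-hand side of each member stand two separate molecules. One is the azomethine ylide, common to both, with its formal positive charge on N5, its formal negative charge on C3, and a cyano group on C2. The other is the alkene, in which C7 is doubly bonded to the methylene carbon C6. On the right-hand side stands one molecule, with a ring of five atoms, one of them nitrogen, and no formal charges. In both members two bonds form, C2-C6 and C3-C7. C6-C7 drops to a single bond. The carbon-nitrogen double bond of the ylide is drawn single on the right-hand side. No bond between two atoms is gone. The changed group stands on C7 on both sides, directly on an atom whose bonds change: on the left-hand side C7 is an alkene carbon, on the right-hand side a ring carbon joined to C3 and C6.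

Reaction energies are ranked with their signs, the more negative being the lower, and not ranked at 1.0 kcal/mol or less apart; both reaction energies are defined alike: the difference between the separate, relaxed molecules of the two sides, with the left-hand side subtracted; what is compared throughout is the electronic reaction energy at B3LYP-D3(BJ)/def2-SVP; reactants and products keep their gas-phase structures, and the solvent model is applied to these in a single-point calculation. The trifluoromethyl member has a reaction energy of -59.8 kcal/mol in the gas phase, the methyl member one of -56.5 kcal/mol, so that the trifluoromethyl member lies 3.3 kcal/mol lower. In a conductor-like polarizable continuum model of toluene the trifluoromethyl member shows a reaction energy of -57.4 kcal/mol, the methyl member one of -53.9 kcal/mol: the trifluoromethyl member is lower in reaction energy by 3.5 kcal/mol. The difference, the methyl member's reaction energy less the trifluoromethyl member's, is what a formal exchange would cost or give: the methyl member's reaction forwards together with the trifluoromethyl member's backwards. On going from the gas phase to the conductor-like model of toluene the reaction energy of the trifluoromethyl member shifts by +2.4 kcal/mol, the one of the methyl member by +2.6 kcal/mol; the difference between the two changes by 0.2 kcal/mol, from +3.3 kcal/mol to +3.5 kcal/mol. From 354 reactions of this class 381 pairs were formed and counted: this change of medium shifts a reaction energy by 2.3 kcal/mol and the difference within a pair by 0.3 kcal/mol, median sizes; in eight pairs out of ten the difference changes by at most 0.5 kcal/mol; a lower member can be named in the gas phase in 298 pairs: in the conductor-like model of toluene the same member is lower in 288, the other in none, and the call is too close in 10; this pair was itself counted. If a further pair from the class is to be judged, estimate the difference in the conductor-like model of toluene by the one in the gas phase; eight times out of ten the two lie within 0.5 kcal/mol; the lower member stays the lower in 288 of 298 pairs that can be ranked; one reaction energy alone shifts by 2.3 kcal/mol in the median, at least double the 0.3 kcal/mol of a difference; the counts compare one setting with the other and give no verdict on the continuum model. For this pair the rule is off by 0.2 kcal/mol, a miss within the 0.5 kcal/mol that covers eight pairs in ten; and the trifluoromethyl member keeps the lower reaction energy from the gas phase to the conductor-like model of toluene.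

How often such an estimate holds was counted on some computed cases of the class; for further cases it may hold less often.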